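Read the groups on the reacting atoms straight from the drawing: `COc1cc[c:6]([O:7]/[C:8](C(F)(F)F)=[N:5]/C)cc1>>COc1cc[c:6]([N:5](C)[C:8](C(F)(F)F)=[O:7])cc1`. You find a trifluoromethyl group on C8, a methyl group on N5, and at C6 a carbon of a benzene ring that carries a methoxy group on the position across from C6. The step drawn here, read from left to right, is a Chapman rearrangement.

What is the molecule on the left? It is an imidate. C8 carries the trifluoromethyl group, a double bond to N5 and a single bond to O7, and O7 links C8 to the ring at C6. N5 carries the methyl group and has no bond to the ring.

What is the molecule on the right? It is an amide. N5 now holds three groups: the methyl group, the ring through C6, and C8. C8 still holds the trifluoromethyl group and now has a double bond to O7, and O7 has no other bond.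

Which bonds change? One bond forms and one breaks: C6-N5 forms, and C6-O7 breaks. Two others change their order: O7-C8 rises to a double bond, and C8-N5 drops to a single bond. The four changing bonds share just four atoms: C6, O7, C8 and N5.

What moves, then? The ring with its methoxy group. It leaves O7 and arrives at N5, and C6 is the atom that changes partner, from oxygen to nitrogen. The methyl group stays on N5, the trifluoromethyl group stays on C8, and the methoxy group stays on its ring carbon; none of these three groups takes part in a bond change. No second molecule enters the drawing: the product is an isomer of the reactant, the same atoms in a new connection. Both structures are neutral, with no formal charge on any atom.

You now have the two ends of the path, and you know the two bonds to watch at C6. Where between those ends does the saddle point lie, measured by C6-N5 and C6-O7?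

At B3LYP-D3(BJ)/def2-SVP in the gas phase: electronic energies, counted from the minimum at the reactant end of the path; a bond's progress is the share made of its change in Wiberg bond order between the path's two ends. The step has a barrier of 45.6 kcal/mol and a reaction energy of -19.9 kcal/mol. The saddle point has C6-N5 at 1.95 Å (bond order 0.44) and C6-O7 at 1.83 Å (bond order 0.48). The 111 steps of its class, computed alike, have a median of 46% for how far the two forming and breaking bonds have come at the saddle point, and eight of ten lie between 45% and 47%; here it is 48% on the mean: this step lies at the upper edge of that span, within a point of its end. Up to a reaction energy of -18.7 kcal/mol, their median, these steps make up the more downhill half, with saddle points at a median of 46%; the other half at 46%: within a point of each other: in this class the two halves do not part; this step is of the more downhill half. Beside two other classes computed alike, from the most downhill on, each with its median reaction energy and the median of how far the bonds have come at its saddle points: a 1,3-dipolar cycloaddition of a nitrile ylide to an alkyne, 47 steps: -91.4 kcal/mol, 16%; this step's class, 111 steps: -18.7 kcal/mol, 46%; a cheletropic loss of sulfur dioxide from a 3-sulfolene to a diene, 485 steps: +1.0 kcal/mol, 54%. On a next step of this step's class allow for one point to either side of the class's median: eight of ten or more of its steps lie within that. At the more reliable ωB97M-V/def2-TZVP the median reaction energy for the cheletropic loss of sulfur dioxide from a 3-sulfolene to a diene would be about +14 kcal/mol in place of +1.0 kcal/mol.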